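Look at this reaction with me: `O1[C@@H]([C@@H](O)[C@@H](O)[C@@H]1n1c(nc2c1ncnc2N)[C:6]#[CH:8])CO.c1c(ccc(OC)c1)[N:4]=[N+:2]=[N-:3]>>Nc1c2nc(n(c2ncn1)[C@H]1[C@@H]([C@@H]([C@@H](CO)O1)O)O)-[c:6]1[n:3][n:2][n:4](-c2ccc(OC)cc2)[cH:8]1`. What was the forecaster's first thought on seeing it? The forecaster thought that bending both partners would dominate the barrier.

Now read the drawn structures for yourself. C8 bears a hydrogen, C6 bears the fused ring system, and N4 bears the anisyl ring. Two bonds form, C8-N4 and C6-N3, and in the product the new ring holds N2, N3, N4, C6 and C8. The forecaster was given the structures, the changing bonds, the method and what was asked, and no number.

What should the substituents do to that bending cost? The forecaster reasoned that the purine ring would polarise the alkyne and activate it slightly. The forecaster argued that the methoxy group would favour donation from azide to alkyne. Dispersion and electrostatic contact between the two ring systems should also stabilise the transition state. The forecaster concluded that the barrier would lie under that of simple azides and alkynes.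

And the two forming bonds? The forecaster reasoned that the purine ring would make C8 the electrophilic end of the alkyne. The forecaster thought that N4 would carry electron density in the relevant azide orbital. C8-N4 should therefore be the shorter forming bond at the saddle point. The forecaster expected C6-N3 to be the longer one at the substituted alkyne carbon.

Now you can turn to the calculation.

As drawn, the step is a cycloaddition of an azide to a terminal alkyne that gives the 1,4-triazole.

A neural network potential named OrbMol v2 yielded both energies and geometries. The potential imitates ωB97M-V/def2-TZVPD. A small network taught on related steps at the potential's target DFT level corrected both geometries and energies.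

Values are gas-phase electronic energy, counted from the separated molecules.

How high is the climb? The calculation gives a 17.1 kcal/mol barrier. The blind guess of 16.5 kcal/mol for the barrier lies 0.6 kcal/mol under the calculated value. The path was followed from one initial conformer.

What separates the two sides of the reaction? Between them stands a -75.2 kcal/mol reaction energy, between the separated, relaxed molecules of both sides.

What do the new bonds look like in the product? There you find C8-N4 of length 1.35 Å in the path's last minimum and a C6-N3 distance of 1.36 Å at the product end of the path.

Now go to the saddle point. GFN2-xTB supplied the Wiberg bond orders and the charges. The two new bonds have a bond order of 0.26 for C8-N4 in the transition structure and a bond order of 0.23 for C6-N3. The same structure has a bond order of 2.54 for C8-C6 and a bond order of 2.10 for N2-N3.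

How long are the new bonds in that structure? The optimised geometry has C8-N4 at 2.10 Å at the transition state. The forecast of 2.05 Å for C8-N4 is 0.05 Å shorter than the calculated value. For the other new bond, you read a C6-N3 distance of 2.20 Å at the saddle point. The guess of 2.30 Å for C6-N3 is 0.10 Å longer than the calculated value. A hydrogen bond that is not drawn joins a hydroxyl hydrogen of the substrate to N4 at the start and at the transition state.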